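Start with the drawing: `N#C[C@H]1[C@H](Cl)[C@H:2]2[C:9](=O)[O:5][C@@H:3]1[CH:4]=[CH:7]2>>O=[C:9]=[O:5].N#C[C@H]1[C@H](Cl)[CH:2]=[CH:7][CH:4]=[CH:3]1`. On the left stands a bicyclic lactone with C2 and C3 as its two bridgehead carbons. C2 carries the carbonyl carbon C9, C3 carries the ring oxygen O5, and O5 and C9 are joined to each other, so the ester group is a bridge of two atoms. A second bridge of two atoms is the double bond between C4 and C7, with C4 on C3 and C7 on C2. The third bridge holds two saturated carbons: the one next to C2 bears the chlorine, and the one next to C3 bears the cyano group. Neither group sits on a reacting atom; each stands one atom away. Reading across to the right, C2-C9 breaks and C3-O5 breaks, so the ester bridge leaves as carbon dioxide. C2-C7 rises to a double bond, C4-C3 rises to a double bond, O5-C9 rises to a double bond, and C7-C4 drops to a single bond. What stays behind is a six-membered ring with two double bonds, the chlorine and the cyano group.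

The step drawn here, read from left to right, is a retro-Diels-Alder loss of carbon dioxide from the bicyclic adduct of a 2-pyrone and an alkene.

The forecaster reasoned that neither the cyano group nor the chlorine would conjugate with the forming diene, so their influence on the barrier should be small. It expected at most a slight lowering from inductive weakening of the carbon-oxygen bond. It also reasoned that the departing carbon dioxide would be an exceptionally stable molecule, and that the step should therefore run downhill in electronic energy. Since the product would be a cyclohexadiene and nothing more, the gain was expected to be moderate.

For the numbers that follow, energies are given in electronic energy at ωB97M-V/def2-TZVP//B3LYP-D3(BJ)/def2-SVP in the gas phase and a barrier is counted from the reactant at its lowest located minimum, unless something else is named. The calculation finds a barrier of 40.4 kcal/mol in electronic energy above the reactant at its lowest located minimum at ωB97M-V/def2-TZVP//B3LYP-D3(BJ)/def2-SVP in the gas phase for the loss of carbon dioxide. The blind forecast of 33.0 kcal/mol for the barrier in electronic energy above the reactant at its lowest located minimum at ωB97M-V/def2-TZVP//B3LYP-D3(BJ)/def2-SVP in the gas phase proved 7.4 kcal/mol too low.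

The minimum at the reactant end of the path is a starting point of its own, and it carries a barrier of 40.4 kcal/mol in electronic energy above the minimum at the reactant end of the path at ωB97M-V/def2-TZVP//B3LYP-D3(BJ)/def2-SVP in the gas phase.

Next comes the level of theory, with the geometries held fixed. One set of structures, the saddle point and the minima on both sides as optimised at B3LYP-D3(BJ)/def2-SVP, gives a barrier in electronic energy above the reactant at its lowest located minimum in the gas phase of 33.2 kcal/mol at B3LYP-D3(BJ)/def2-SVP, 32.6 kcal/mol at B3LYP-D3(BJ)/6-31G(d), 40.7 kcal/mol at ωB97X-D/def2-SVP and 40.4 kcal/mol at ωB97M-V/def2-TZVP. With a change of basis set, in electronic energy in the gas phase, the change from B3LYP-D3(BJ)/def2-SVP to B3LYP-D3(BJ)/6-31G(d)//B3LYP-D3(BJ)/def2-SVP moves the barrier, counted from the reactant at its lowest located minimum, by 0.6 kcal/mol: the two values count as about the same. With a change of functional, in electronic energy in the gas phase, the change from B3LYP-D3(BJ)/def2-SVP to ωB97X-D/def2-SVP//B3LYP-D3(BJ)/def2-SVP raises the barrier, counted from the reactant at its lowest located minimum, by 7.5 kcal/mol.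

Solvent comes last, with two continuum models for each of two solvents. The barrier, counted from the reactant at its lowest located minimum, falls by 1.8 kcal/mol on the way from the gas phase into a conductor-like polarizable continuum model of acetonitrile, at B3LYP-D3(BJ)/def2-SVP, in electronic energy, and the barrier, counted from the reactant at its lowest located minimum, falls by 1.7 kcal/mol on the way from the gas phase into the SMD (solvation model based on density) continuum model of acetonitrile, at B3LYP-D3(BJ)/def2-SVP, in electronic energy. For the second solvent, the barrier, counted from the reactant at its lowest located minimum, moves by 0.9 kcal/mol on the way from the gas phase into a conductor-like polarizable continuum model of toluene, at B3LYP-D3(BJ)/def2-SVP, in electronic energy: the two values count as about the same, and the barrier, counted from the reactant at its lowest located minimum, moves by 0.7 kcal/mol on the way from the gas phase into the SMD (solvation model based on density) continuum model of toluene, at B3LYP-D3(BJ)/def2-SVP, in electronic energy: the two values count as about the same.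

What remains is where the step leads. The path ends with a reaction energy that comes to -8.8 kcal/mol in electronic energy between the minima at the two ends of the path at ωB97M-V/def2-TZVP//B3LYP-D3(BJ)/def2-SVP in the gas phase. The same two ends carry a reaction energy that comes to -12.1 kcal/mol in electronic energy between the minima at the two ends of the path at B3LYP-D3(BJ)/def2-SVP in the gas phase. The separated products give a reaction energy that comes to -5.0 kcal/mol in electronic energy between the separate, relaxed molecules of the two sides at ωB97M-V/def2-TZVP//B3LYP-D3(BJ)/def2-SVP in the gas phase. The blind forecast of -12.0 kcal/mol for the reaction energy in electronic energy between the separate, relaxed molecules of the two sides at ωB97M-V/def2-TZVP//B3LYP-D3(BJ)/def2-SVP in the gas phase proved 7.0 kcal/mol too low.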